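Read the groups off the drawn step: `O=C1C=C[C@@H](OC2CCCC2)O[C@@H]1C[OH:4].CN(C)c1cc[n+:6]([C:3](C)=O)cc1.CC(C)C(=O)[O-:5]>>C[C:3](=O)[O:4]C[C@H]1O[C@H](OC2CCCC2)C=CC1=O.CC(C)C(=O)[OH:5].CN(C)c1cc[n:6]cc1`. O4 is the oxygen of the hydroxymethyl group of the substrate, and H4 is its hydroxyl hydrogen. The ring carbon that bears this group lies between the ring ketone and the ring oxygen. C3 is the carbonyl carbon of the acetyl group in the acetyl dimethylaminopyridinium. It carries a methyl group and the carbonyl oxygen, and it is bonded to N6, the ring nitrogen with the formal positive charge. A dimethylamino group stands para to N6. O5 is an oxygen of the carboxylate group of the isobutyrate, which bears the formal negative charge.

The drawing shows an acyl transfer from an acyl pyridinium ion to an alcohol, with a carboxylate taking the proton.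

Which bonds have to change? O4-C3 forms and H4-O5 forms. C3-N6 breaks and O4-H4 breaks.

What should such a step cost? The forecaster was shown the drawings, the bonds that change, the method and the questions, but no number. The forecaster reasoned that the reactants would lie as a tightly bound ion pair in the gas phase. The alcohol would be held near C3 and should need little reorganisation. The forecaster expected part of the electrostatic stabilisation to be lost as charge is neutralised. The acetyl pyridinium should be a very strong electrophile, and the dimethylamino group should temper it somewhat. The primary hydroxymethyl group was thought to be unhindered. From these points the forecaster inferred a value for the barrier.

What should the saddle point look like? The forecaster reasoned that O4 must gain nucleophilicity from partial deprotonation. The forecaster expected H4 to be clearly advanced toward O5 for that reason. A carboxylate would be a weaker base than an alkoxide, and the forecaster concluded that O4-H4 would stay stretched but unbroken until the new bond had substantially formed. The forecaster pictured O4-C3 as long but within bonding range, with C3 beginning to pyramidalise.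

And the optimised structure? The computed saddle point shows lengths of 1.93 Å for O4-C3 and 1.24 Å for H4-O5 and 1.53 Å for C3-N6 and 1.17 Å for O4-H4 at the saddle. For the attacking oxygen, the forecast of 1.72 Å for O4-C3 lay 0.21 Å too short. The forecast of 1.18 Å for O4-H4 proved 0.01 Å too long.

How do these lengths compare with the two sides of the step? For comparison, the computation yields C3-N6 measuring 1.46 Å at the reactant end and O4-H4 measuring 0.99 Å in the path's first minimum. The forming bonds come to O4-C3 measuring 1.37 Å at the path's product end and H4-O5 measuring 0.98 Å at the end of the path.

How much bonding is present at the transition state? For this question, GFN2-xTB yielded the Wiberg bond orders. The saddle point has a bond order of 0.32 for O4-C3 at the saddle and a bond order of 0.39 for H4-O5. Beside these stand a bond order of 0.82 for C3-N6 and a bond order of 0.43 for O4-H4.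

How high is the barrier? Barriers are counted from the reactant-side minimum, in gas-phase electronic energy; at the reactant end the molecules lie together as one complex. The coordinates and energies come from OrbMol v2, a neural network potential. The potential approximates ωB97M-V with def2-TZVPD. Every electronic energy carries a correction from a small network trained on related steps at the potential's target DFT level. The computation yields an 8.5 kcal/mol barrier. The blind forecast of 11.0 kcal/mol for the barrier lay 2.5 kcal/mol too high. The start is one located arrangement of the partners, in one conformer, which need not be the lowest.

Where does the step finish? For the overall step the calculation reports a reaction energy of -14.2 kcal/mol, from one end of the path to the other, the products lying together as one complex. Electronic energies contain no zero-point energy, and a hydrogen moves in this step. The path ends with the pyridine off the carbon, and a shallow adduct in between cannot be ruled out at the reference level.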